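I begin with what the forecaster could see. It had the structures, the bonds that change, the level, the medium and the question. It had no number from the calculation. I stand where it stood, so I start from the drawing.

The step is `O=c1o[cH:4][c:6](-c2ccccc2)[cH:9][cH:5]1.FC(F)[C:3]#[CH:8]>>O=C1O[C@@H:4]2[C:6](c3ccccc3)=[CH:9][C@H:5]1[C:3](C(F)F)=[CH:8]2`. The step drawn here, read from left to right, is a Diels-Alder reaction of a 2-pyrone with an alkyne. Partner A is `O=c1[cH:5][cH:9][c:6](-c2ccccc2)[cH:4]o1`, which bears C4, C5, C6 and C9, and partner B is `[CH:8]#[C:3]C(F)F`, which bears C3 and C8.

I walk round the ring of partner A. From the carbonyl carbon I pass the ring oxygen, then C4, C6, C9 and C5, and I arrive back at the carbonyl carbon. C4 is bonded to the ring oxygen. C5 is bonded to the carbonyl carbon. C6 carries the phenyl group. In partner B, C3 carries the difluoromethyl group and C8 carries a hydrogen.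

Two bonds form: C5-C3 and C4-C8. In the drawn product, C9-C6 is a double bond, C5-C9 and C6-C4 are single bonds, and C3-C8 is a double bond. The ester group now bridges C4 and C5. That is my reading of the drawing, and I commit to it.

Now the forecaster's reasoning. It expected the ring oxygen to donate into C4, and so mistook C4 for the nucleophilic end of the diene, though that donation in fact enriches the far end, C5. It expected the carbonyl group to drain C5. The forecaster judged that the difluoromethyl group would withdraw electrons and that C8 would be the electrophilic end of the alkyne. On its mistaken view of the diene, the forecaster concluded that C4 with C8 would be the strongest pairing. C3 should be less electrophilic, and, on the same mistaken view, C5 should be deactivated. It expected the C5-C3 distance to stay longer than the C4-C8 distance.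

For the barrier, the forecaster reasoned that the ring would have to pay for the loss of its special stabilisation. It thought that the difluoromethyl group and the phenyl conjugation should bring the barrier down from what a bare alkyne would need. The forecaster assumed that part of the loss would have to be paid before bonding would become favourable. It also thought that bond formation would be moderately advanced. The forecaster concluded that the transition state would be central.

I turn to the calculation, and I take the geometry of the saddle point. The optimised structure has C4-C8 measuring 2.15 Å at the transition state. The forecast of 2.15 Å for C4-C8 was exactly right, which counts as a hit. The same structure has C5-C3 measuring 2.34 Å. The forecast of 2.40 Å for C5-C3 was 0.06 Å too long, which counts as a hit. The path ends with C4-C8 measuring 1.52 Å at the product end of the path and C5-C3 measuring 1.52 Å.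

I move to the energies. What follows is electronic energy at ωB97M-V/def2-TZVP on geometries from B3LYP-D3(BJ)/def2-SVP in the gas phase wherever nothing else is named, with each barrier counted from the complex of the two partners. What does it cost to bring each molecule into shape? Partner A needs 17.3 kcal/mol of electronic energy to distort partner A into its transition-state shape at B3LYP-D3(BJ)/def2-SVP in the gas phase. Partner B needs 12.9 kcal/mol of electronic energy to distort partner B into its transition-state shape at B3LYP-D3(BJ)/def2-SVP in the gas phase. Between the two stands an electronic interaction energy of -16.3 kcal/mol between the two distorted partners at the transition state at B3LYP-D3(BJ)/def2-SVP in the gas phase.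

Next I count the climb. Computed from the far start, it comes out as a barrier of 14.0 kcal/mol in electronic energy above the separated molecules at B3LYP-D3(BJ)/def2-SVP in the gas phase. The figure I want comes next, and it is a barrier of 24.1 kcal/mol in electronic energy above the complex of the two partners at ωB97M-V/def2-TZVP//B3LYP-D3(BJ)/def2-SVP in the gas phase. The blind forecast of 26.0 kcal/mol for the barrier in electronic energy above the complex of the two partners at ωB97M-V/def2-TZVP//B3LYP-D3(BJ)/def2-SVP in the gas phase was 1.9 kcal/mol too high, which counts as a hit. Across the whole step I read a reaction energy of -40.3 kcal/mol in electronic energy between the minima at the two ends of the path at ωB97M-V/def2-TZVP//B3LYP-D3(BJ)/def2-SVP in the gas phase.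

Now the bond orders. By bond order is meant the Wiberg bond order in the IAO basis, by charge the IAO charge, at B3LYP-D3(BJ)/def2-SVP. The forming bonds appear as C4-C8 with a bond order of 0.37 at the transition state and C5-C3 with a bond order of 0.27. Inside the ring of partner A, I find C9-C6 with a bond order of 1.38, C5-C9 with a bond order of 1.44 and C6-C4 with a bond order of 1.32. On partner B there is C3-C8 with a bond order of 2.46.

Does charge move between the two molecules? Partner A has given up 0.05 e of charge at the transition state, and partner B has taken up 0.05 e of charge at the transition state.

What kind of path is this? Along the path the bonds change in one stage.

How far have the forming bonds come at the saddle point? C4-C8 has made 37% of its change in bond order at the transition state, and C5-C3 has made 27% of its change in bond order. On average the two forming bonds stand at 32% of their change in bond order. The blind forecast that the transition state would be central does not hold: the saddle point is early.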